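`C1CC1[C:8]([CH:6]=[CH2:2])=[O:9].C1C[CH:7]=[CH:1]1`

Six atoms make up the ring in which the bonds change: C1 and C7 of the four-membered alkene `[CH:7]1=[CH:1]CC1`, and C2, C6, C8 and O9 of the cyclopropyl enone `[CH2:2]=[CH:6][C:8](=[O:9])C1CC1`. The bond C2-C1 forms and the bond O9-C7 forms. Within the enone, C2-C6 drops to a single bond, C8-O9 drops to a single bond, and C6-C8 rises to a double bond. In the alkene, C1-C7 drops to a single bond. The product `[CH:6]1=[C:8](C2CC2)[O:9][C@@H:7]2CC[C@@H:1]2[CH2:2]1` carries the new oxygen-containing ring joined to the cyclobutane along C1-C7, and the transition state located is the endo one.

How high is the barrier of this step, and how does its value depend on the kind of energy quoted and on the point from which it is counted? A convention is needed before any value is given: barriers are counted from the separated molecules; unless something else is named they are given in electronic energy, in the gas phase, at ωB97M-V/def2-TZVP//B3LYP-D3(BJ)/def2-SVP. On that basis the saddle point corresponds to a 19.8 kcal/mol barrier in electronic energy above the separated molecules at ωB97M-V/def2-TZVP//B3LYP-D3(BJ)/def2-SVP in the gas phase.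

The kind of energy is varied next, with the zero kept. With the vibrational ground state included, the calculation gives a 21.4 kcal/mol barrier in electronic energy with zero-point energy above the separated molecules at ωB97M-V/def2-TZVP//B3LYP-D3(BJ)/def2-SVP in the gas phase. The enthalpy of activation is the difference in enthalpy between the transition state and its reference, that is, the electronic difference with zero-point and thermal terms added. For this step it comes out as a 20.4 kcal/mol barrier in enthalpy above the separated molecules at ωB97M-V/def2-TZVP//B3LYP-D3(BJ)/def2-SVP in the gas phase. The free energy is a different quantity again, and the computed value is a 34.3 kcal/mol barrier in free energy (harmonic, 1 atm) above the separated molecules at ωB97M-V/def2-TZVP//B3LYP-D3(BJ)/def2-SVP in the gas phase. How does the treatment of the low modes bear on it? With that correction the result is a 34.4 kcal/mol barrier in free energy (low modes after Grimme, 1 atm) above the separated molecules at ωB97M-V/def2-TZVP//B3LYP-D3(BJ)/def2-SVP in the gas phase. What does the choice of standard state do? Referred to the other standard state, the harmonic treatment yields a 32.4 kcal/mol barrier in free energy (harmonic, 1 M) above the separated molecules at ωB97M-V/def2-TZVP//B3LYP-D3(BJ)/def2-SVP in the gas phase.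

The remaining question is the starting point of the count. The two partners form a complex, which is a starting point of its own. Taken from there, the same saddle point represents a 23.3 kcal/mol barrier in electronic energy above the complex of the two partners at ωB97M-V/def2-TZVP//B3LYP-D3(BJ)/def2-SVP in the gas phase. In free energy with the same reference, one finds a 28.0 kcal/mol barrier in free energy (harmonic, 1 M) above the complex of the two partners at ωB97M-V/def2-TZVP//B3LYP-D3(BJ)/def2-SVP in the gas phase. At the level of the geometry optimisation, counted from the complex of the two partners the barrier in electronic energy at B3LYP-D3(BJ)/def2-SVP in the gas phase is 4.8 kcal/mol higher than counted from the separated molecules. One caution: in a basis of this size each partner borrows the other's basis functions once the two are close, which lowers the complex and the transition state by a few kcal/mol against the separated molecules (basis-set superposition).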